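Bonds to make in `[N-:8]=[N+:5]=[O:2].N#CCOC(=O)[CH:6]=[CH2:1]>>N#CCOC(=O)[C@@H:6]1[N:8]=[N:5][O:2][CH2:1]1`: O2-C1, joining the oxygen end of the three-atom molecule to the methylene end of the alkene, and N8-C6, joining its nitrogen end to the alkene carbon that carries the ester. O2-N5 and C1-C6 each drop to a single bond. Nothing is cut outright, and neither molecule sheds an atom.

The three-atom molecule is nitrous oxide. As drawn it is a chain with N5 in the middle carrying the positive charge, N8 at one end carrying the negative charge and O2 at the other end, with a double bond on each side of N5. Its partner is cyanomethyl acrylate. C1 is a bare methylene end with two hydrogens. C6 carries one hydrogen and the carbonyl carbon of the ester group, whose single-bonded oxygen leads through a methylene group to the cyano group. The ester group is directly on a reacting atom, and the cyano group is several bonds away from one.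

New in the product is an uncharged ring of five atoms: C6 now bears N8, and C1 bears O2.

33 reactions that we have computed ourselves make up a card (the numbers of one class's reactions, counted together) of this reaction's class: each is, as drawn, a 1,3-dipolar cycloaddition of nitrous oxide to an alkene; all of them pair nitrous oxide with N-allylmaleimide, or a monosubstituted or 1,1-disubstituted alkene; where a reaction has more than one path, the card counts the one that bonds the substituted carbon of the alkene to the nitrogen end of the dipole. Electronic energies throughout, at ωB97M-V/def2-TZVP//B3LYP-D3(BJ)/def2-SVP in the gas phase; barriers are measured from the separated molecules. On the card the middle eight tenths of the barriers run from 27.2 kcal/mol to 31.8 kcal/mol, around a median of 28.8 kcal/mol. As an estimate for a member left out, the median of the others has a mean absolute error of 1.6 kcal/mol; for 73% of the members it lies within two kcal/mol. This reaction's own estimate, made without it, is 28.8 kcal/mol. This reaction's barrier from the calculation itself is 27.6 kcal/mol. Held against the range that eight in ten of the card's barriers fill, this barrier lies inside it. Estimate and calculation lie 1.2 kcal/mol apart, the estimate too high; on the mean the card errs by 1.6 kcal/mol, so this miss is the smaller. At the saddle point, O2-C1 measures 1.97 Å to 2.07 Å in eight of ten of the card's reactions, 2.02 Å by the card's estimate and 1.96 Å in the calculation; N8-C6 measures 2.02 Å to 2.07 Å in eight of ten of the card's reactions, 2.05 Å by the card's estimate and 2.06 Å in the calculation.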